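The forecaster could see the two drawn molecules, the list of bonds that change, the level and the medium, and it could see no number from the calculation. The step on the page is `[CH2:6]=[N+:3]=[N-:8].C[C:2](C)=[CH:5]C1CCCC1>>C[C:2]1(C)[N:8]=[N:3][CH2:6][C@H:5]1C1CCCC1`. The step drawn here, read from left to right, is a 1,3-dipolar cycloaddition of a diazo compound to an alkene. Partner A is `[CH2:6]=[N+:3]=[N-:8]`, which bears N3, C6 and N8, and partner B is `C[C:2](C)=[CH:5]C1CCCC1`, which bears C2 and C5.

Reading the drawing, C6 is the methylene end of the diazo unit, N3 its middle atom and N8 its terminal nitrogen. On the alkene, C2 bears two methyl groups, while C5 bears one hydrogen and the cyclopentyl ring. Two bonds form, C6-C5 and N8-C2, and they close a five-membered ring of C2, N8, N3, C6 and C5. C6-N3 drops to a single bond, and so does C5-C2.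

From those drawings the forecaster reasoned that the carbon end of the diazo unit would be the more nucleophilic end. It reasoned that this end would seek the less substituted carbon C5 and that N8 would seek the more cation-like C2. The forecaster expected C6-C5 to be further along than N8-C2 at the saddle point because the carbon end would lead and because the two methyl groups on C2 would hold the nitrogen end back. It expected the C6-C5 distance to be the shorter of the two and the N8-C2 distance to be noticeably longer.

The forecaster argued that the three alkyl groups on the alkene would raise the barrier of the parent pair. It reasoned that they would push electron density into the alkene and would give no help to a diazo unit driven by its own high-lying filled orbital. The two methyl groups on C2 and the cyclopentyl ring on C5 should also add a cost to the approach. Counting from a complex of the two partners should add a little further. The forecaster judged that these items would come to one figure for the barrier. The forecaster pictured both forming bonds in the same range of length. It concluded that the ring would be neither barely begun nor nearly closed and that the transition state would lie centrally along the path.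

Now to the calculation. The path runs in one stage. The optimised structure has a C6-C5 distance of 2.27 Å at the transition state. The forecast of 2.20 Å for C6-C5 came out 0.07 Å too short, which counts as a hit. The nitrogen side of the ring shows an N8-C2 distance of 2.30 Å. The forecast of 2.45 Å for N8-C2 came out 0.15 Å too long, which counts as a hit. For scale, the finished ring has a C6-C5 distance of 1.53 Å at the product end of the path and an N8-C2 distance of 1.51 Å.

For the bonding itself, the bond orders are of Wiberg's kind, in the IAO basis and the charges are IAO charges, at B3LYP-D3(BJ)/def2-SVP. The two new bonds come in with a C6-C5 bond order of 0.35 at the transition state and an N8-C2 bond order of 0.27. The bonds already present in the partners stand at a C6-N3 bond order of 1.30, a C5-C2 bond order of 1.53 and an N3-N8 bond order of 2.27. C6-C5 has made 35% of its change in bond order, and N8-C2 has made 29% of its change in bond order. The pair shows a synchronicity of 0.91 at the transition state, and on average the two forming bonds stand at 32% of their change in bond order at the transition state. The blind forecast that the transition state would be central does not hold: the saddle point is early.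

What a chemist planning this step wants next is its cost. What follows is electronic energy with zero-point energy at ωB97X-D/def2-TZVP on geometries from B3LYP-D3(BJ)/def2-SVP in the gas phase, with each barrier counted from the complex of the two partners, wherever nothing else is named. Getting partner A ready takes 19.9 kcal/mol of electronic energy to distort partner A into its transition-state shape at B3LYP-D3(BJ)/def2-SVP in the gas phase. Partner B asks for 9.1 kcal/mol of electronic energy to distort partner B into its transition-state shape at B3LYP-D3(BJ)/def2-SVP in the gas phase. Set against these stands an electronic interaction energy of -13.9 kcal/mol between the two distorted partners at the transition state at B3LYP-D3(BJ)/def2-SVP in the gas phase. Over the whole step the calculation has a reaction energy of -28.9 kcal/mol in electronic energy with zero-point energy between the minima at the two ends of the path at ωB97X-D/def2-TZVP//B3LYP-D3(BJ)/def2-SVP in the gas phase. A first figure for the climb is a barrier that comes to 15.2 kcal/mol in electronic energy above the separated molecules at B3LYP-D3(BJ)/def2-SVP in the gas phase. The headline figure for the step is a barrier that comes to 26.0 kcal/mol in electronic energy with zero-point energy above the complex of the two partners at ωB97X-D/def2-TZVP//B3LYP-D3(BJ)/def2-SVP in the gas phase. The blind forecast of 22.0 kcal/mol for the barrier in electronic energy with zero-point energy above the complex of the two partners at ωB97X-D/def2-TZVP//B3LYP-D3(BJ)/def2-SVP in the gas phase came out 4.0 kcal/mol too low.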